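Start with what sits at the reacting atoms, and read it from the drawing in front of you: `C=C[N:5]=[N+:2]=[N-:1].CC(=O)OCC[C:3]#[CH:7]>>C=C[n:5]1[n:2][n:1][cH:7][c:3]1CCOC(C)=O`. As drawn, from left to right, this step is a 1,3-dipolar cycloaddition of an azide to an alkyne. On the left you have two molecules. The azide carries a vinyl group on N5, and its chain of nitrogens ends at N1, which bears the formal negative charge, while N2 in the middle bears the formal positive one. The second molecule is a terminal alkyne: C7 bears a hydrogen, and C3 bears a chain of two methylene groups that leads through an oxygen to an acetate ester. What stands on the right? One molecule, a triazole: a five-membered ring of three nitrogens and two carbons. Which bonds are new? Two bonds form, N5-C3 and N1-C7. N5 is the nitrogen with the vinyl group and C3 the carbon with the ester chain, so in the product these two substituents stand on neighbouring ring atoms. What is gone? The triple bond: C3-C7 is a ring bond in the product. The formal charges on N2 and N1 are gone as well.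

A reaction energy is the difference between the separate, relaxed molecules of the two sides; the two levels differ in how the energy is computed, not in the structures: the geometries are those of B3LYP-D3(BJ)/def2-SVP; the energies are electronic, in the gas phase. At M06-2X/def2-TZVP this step's reaction energy is -70.1 kcal/mol; at ωB97M-V/def2-TZVP it is -73.3 kcal/mol: a shift of -3.2 kcal/mol. In this class, with 427 steps counted, the same change of level shifts the reaction energy by -3.5 kcal/mol in the median, by -4.5 kcal/mol to -3.1 kcal/mol in eight of ten; this step, one of those counted, lies inside that span. On a further step of the class, the reaction energy at ωB97M-V/def2-TZVP is estimated as the one at M06-2X/def2-TZVP less 3.5 kcal/mol, with a margin of 1.0 kcal/mol, as far as that span reaches from the median; that margin is on the change of level alone. On this step: -70.1 kcal/mol less 3.5 kcal/mol gives -73.6 kcal/mol, where ωB97M-V/def2-TZVP gives -73.3 kcal/mol; the difference, 0.3 kcal/mol, is inside the margin.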